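In the three-atom partner `C[C:9]#[N+:3][CH2-:7]`, C9 carries a methyl group, N3 stands in the middle with a formal positive charge, and C7 is a methylene end with a formal negative charge. In the imine partner `C[C:5](C)=[N:8]c1ccoc1`, C5 carries two methyl groups and N8 carries a furan ring. The hydrogen member has `[CH:9]#[N+:3][CH2-:7]` as its three-atom partner, with a hydrogen atom on C9 in place of the methyl group. That is the one difference: the imine partner is the same in both reactions.

The methyl member is drawn as `C[C:9]#[N+:3][CH2-:7].C[C:5](C)=[N:8]c1ccoc1>>C[C:9]1=[N:3][CH2:7][N:8](c2ccoc2)[C:5]1(C)C`, and the hydrogen member as `[CH:9]#[N+:3][CH2-:7].C[C:5](C)=[N:8]c1ccoc1>>C[C:5]1(C)[CH:9]=[N:3][CH2:7][N:8]1c1ccoc1`. In each, two bonds form, C9-C5 and C7-N8, while C9-N3 drops to a double bond and C5-N8 drops to a single bond. The varied group sits on an atom that gains a bond: C9 is one end of C9-C5. The other new bond, C7-N8, starts from the opposite end of the chain, two atoms away from C9.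

What does the swap on C9 do to the barrier? Does the length of C9-C5, the bond at the varied atom, differ between the two transition states, and what of C7-N8 at the opposite end? How evenly do the two bonds form, and where does each step end?

Now to the barrier. Throughout, energies are given in electronic energy at ωB97M-V/def2-TZVP//B3LYP-D3(BJ)/def2-SVP in the gas phase and a barrier is counted from the separated molecules, unless something else is named. In the calculation, from the hydrogen member to the methyl member the barrier in electronic energy above the separated molecules at ωB97M-V/def2-TZVP//B3LYP-D3(BJ)/def2-SVP in the gas phase goes down by 1.5 kcal/mol, from 7.5 kcal/mol to 6.0 kcal/mol.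

The saddle points can now be taken apart, beginning at the atom that carries the varied group. On the bond at that atom, C9-C5 at the transition state of the methyl member, 2.21 Å, is shorter than that bond at the transition state of the hydrogen member, 2.26 Å. At the opposite end of the chain, C7-N8 at the transition state of the methyl member, 2.47 Å, is longer than that bond at the transition state of the hydrogen member, 2.34 Å.

The next two questions concern bond orders, and the bond orders are of Wiberg's kind, in the IAO basis, at B3LYP-D3(BJ)/def2-SVP. How far have the two forming bonds come at the saddle point? In the optimised structures, the mean share of their change in bond order that the two forming bonds have made at the transition state of the hydrogen member, 27%, and that at the transition state of the methyl member, 26%, are about the same, and the transition state is early in both members. How evenly do they change? Here the synchronicity at the transition state of the methyl member, 0.75, is smaller than that at the transition state of the hydrogen member, 0.85.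

The step ends at `C[C:9]1=[N:3][CH2:7][N:8](c2ccoc2)[C:5]1(C)C` for the methyl member and at `C[C:5]1(C)[CH:9]=[N:3][CH2:7][N:8]1c1ccoc1` for the hydrogen member. In both products, C5 is a ring carbon with its two methyl groups, N8 is a ring nitrogen with the furan ring, and C7 is a ring methylene between N3 and N8. For the end of the path, the reaction energy in electronic energy between the separate, relaxed molecules of the two sides at ωB97M-V/def2-TZVP//B3LYP-D3(BJ)/def2-SVP in the gas phase for the hydrogen member, -65.5 kcal/mol, is higher than that for the methyl member, -67.8 kcal/mol.

For the same pair of members, the barrier in electronic energy above the separated molecules at B3LYP-D3(BJ)/def2-SVP in the gas phase for the methyl member, 3.8 kcal/mol, is lower than that for the hydrogen member, 5.7 kcal/mol.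

Does the barrier go along with the C7-N8 distance at the transition state? In this pair the lower barrier in electronic energy above the separated molecules at ωB97M-V/def2-TZVP//B3LYP-D3(BJ)/def2-SVP in the gas phase goes with the longer C7-N8 distance at the transition state.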